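`O=[C:2]1[O:1][C@@H:3]2[CH:6]=[CH:10][C@@:5]1(F)[C:11](CO)=[CH:9]2>>O=[C:2]=[O:1].OC[c:11]1[c:5](F)[cH:10][cH:6][cH:3][cH:9]1`

`O=[C:2]1[O:1][C@@H:3]2[CH:6]=[CH:10][C@@:5]1(C(F)(F)F)[C:11](CO)=[CH:9]2>>O=[C:2]=[O:1].OC[c:11]1[c:5](C(F)(F)F)[cH:10][cH:6][cH:3][cH:9]1`

As drawn, from left to right, either reaction is a retro-Diels-Alder loss of carbon dioxide from the bicyclic adduct of a 2-pyrone and an alkyne.

The one change between the two structures is the group on C5: fluorine in the fluoro member, a trifluoromethyl group in the trifluoromethyl member. Everything else in the two drawings is identical, labels included. Each reactant is a bicyclic lactone with three bridges between its two bridgeheads, and every ring of the skeleton has six members. The bridgeheads are C3, which carries one hydrogen, and C5, which carries the varied group. One bridge is the lactone: O1 sits on C3, C2 sits on C5, and C2 holds the carbonyl oxygen. Another bridge is the double bond C6-C10, with C6 on C3 and C10 on C5. The third is the double bond C11-C9, with C9 on C3 and C11 on C5, and C11 holds a hydroxymethyl group.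

Two bonds break in both members, C5-C2 and C3-O1, and no bond forms. O1-C2 rises to a double bond, and O1, C2 and the carbonyl oxygen leave as carbon dioxide. The varied group sits directly on a reacting atom: C5 is one end of the breaking C5-C2 bond. The ring that remains runs C5, C10, C6, C3, C9, C11, and it is a benzene ring. The products are carbon dioxide and a benzyl alcohol, with its hydroxymethyl group on C11 and the fluorine or the trifluoromethyl group on the neighbouring C5.

The kind of energy and the level stay the same throughout: electronic energy, at B3LYP-D3(BJ)/def2-SVP; each structure is the one optimised in the gas phase, with the solvent model added by a single-point calculation; a gap is called only where it is larger than 1.0 kcal/mol; for either member a barrier is the height above the reactant at its lowest located minimum. In the gas phase one finds a barrier of 12.5 kcal/mol for the fluoro member and of 14.1 kcal/mol for the trifluoromethyl member, a gap of 1.6 kcal/mol with the fluoro member as the lower. The fluoro member comes to a barrier of 12.3 kcal/mol in a conductor-like polarizable continuum model of toluene, the trifluoromethyl member to one of 13.4 kcal/mol, a gap of 1.1 kcal/mol with the fluoro member as the lower. From the gas phase to the conductor-like model of toluene the fluoro member's barrier moves by -0.2 kcal/mol and the trifluoromethyl member's by -0.7 kcal/mol; taken as the trifluoromethyl member's barrier less the fluoro member's, the gap is +1.6 kcal/mol in the gas phase and +1.1 kcal/mol in the conductor-like model of toluene, a move of 0.5 kcal/mol. Over 329 counted pairs, made of 247 reactions of this class, a barrier's move has a median size of 0.5 kcal/mol, a gap's move one of 0.2 kcal/mol, and eight of ten gaps move by no more than 0.4 kcal/mol; the order that is called in the gas phase, in 129 pairs, stands in the conductor-like model of toluene in 115, is turned round in none and is too close to call in 14; this pair is among those counted. When a further pair of the class is taken up, the estimate of the gap in the conductor-like model of toluene is the gap in the gas phase, to within 0.4 kcal/mol in eight cases of ten; the barriers themselves move at least twice as far: 0.5 kcal/mol in the median against 0.2 kcal/mol; what is counted is what the change of medium does to a pair's gap, not the error of the continuum model. Worked on this pair: a move of 0.5 kcal/mol, beyond the allowance of 0.4 kcal/mol; the fluoro member has the lower barrier in the gas phase and in the conductor-like model of toluene alike: the order holds.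

How often such an estimate holds was counted on some computed cases of the class; for further cases it may hold less often.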